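The groups at the reacting atoms can be read straight off the drawing: `C/[N+:7]([O-:5])=[CH:3]/c1ccc(Cl)cc1.FC(F)(F)[C:9]#[CH:6]>>C[N:7]1[O:5][CH:6]=[C:9](C(F)(F)F)[C@H:3]1c1ccc(Cl)cc1`. As drawn, from left to right, this step is a 1,3-dipolar cycloaddition of a nitrone to an alkyne.

The nitrone has a methyl group on N7, which carries a formal positive charge. O5, also on N7, carries a formal negative charge and has nothing else attached. N7 is double-bonded to C3, and C3 holds one hydrogen and a para-chlorophenyl ring. The alkyne is a small molecule with a triple bond between C6 and C9. C6 is the terminal carbon and holds one hydrogen. C9 is the inner carbon and holds the trifluoromethyl group.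

Each end of the nitrone unit meets one end of the triple bond. Two bonds form: C3-C9 joins the aryl-bearing carbon to the carbon with the trifluoromethyl group, and O5-C6 joins the oxygen to the hydrogen-bearing end of the alkyne. In the same step, C3-N7 drops to a single bond and C9-C6 drops to a double bond. The formal charges on N7 and O5 are gone in the product. The chlorine, the methyl group and the three fluorines stay on the atoms that held them in the starting molecules.

What is new is a five-membered ring of one nitrogen, one oxygen and three carbons, with its double bond between C6 and C9. C3 is now a stereocentre, drawn as one hand, and bears its hydrogen and the aryl ring beside the trifluoromethyl-bearing C9.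

Both barriers are electronic energies in the gas phase, counted from the separated molecules, on geometries from B3LYP-D3(BJ)/def2-SVP. 11.1 kcal/mol at M06-2X/def2-TZVP, 9.3 kcal/mol at ωB97M-V/def2-TZVP: this step's barrier moves by -1.8 kcal/mol between the two. Its class, 194 steps computed alike, has a median of -1.2 kcal/mol for that change, with eight of ten from -1.9 kcal/mol to -0.8 kcal/mol: this step lies inside that span. In eight of ten or more of these steps the class's median, added to the barrier at M06-2X/def2-TZVP, gave the barrier at ωB97M-V/def2-TZVP to within 0.7 kcal/mol: on a next step of the class computed alike allow for that much. For this step too the sum came within the allowance: 9.9 kcal/mol, 0.6 kcal/mol from its barrier at ωB97M-V/def2-TZVP.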